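`COC(=O)[CH:6]=[N+:5]=[N-:3].CCS[CH:7]=[CH2:1]`

Look at the two molecules before anything else. In the first, C6 carries an ester group and one hydrogen, and it is bonded to N5, with N3 at the end of the nitrogen chain. N5 bears the formal positive charge and N3 the formal negative one. In the second, C7 carries an ethylsulfanyl group through its sulfur atom, and it is doubly bonded to C1, a methylene end. Here is the step as drawn: `COC(=O)[CH:6]=[N+:5]=[N-:3].CCS[CH:7]=[CH2:1]>>CCS[C@@H:7]1[C@H:6](C(=O)OC)[N:5]=[N:3][CH2:1]1`.

As drawn, from left to right, this step is a 1,3-dipolar cycloaddition of a diazo compound to an alkene.

What must change? Two bonds form, C6-C7 and N3-C1. C6-N5 drops to a single bond, and so does C7-C1. Follow the atoms around the drawn product: C7, C6, N5, N3 and C1 close a ring of five atoms.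

Now you need an energy. The saddle point and the minima on both sides were optimised at B3LYP-D3(BJ)/def2-SVP, and each other level you meet here is a single point on those geometries. The level is B3LYP-D3(BJ)/def2-SVP in the gas phase, the energies are given in electronic energy and a barrier is counted from the separated molecules, unless something else is named. So two questions are open. How high is the barrier at each level? And how far does each value lie from the value at the geometry's own level?

Take the levels one functional after another, and within each functional one basis set after another. The opening single point gives this step a 22.7 kcal/mol barrier above the separated molecules, in electronic energy at B3LYP/6-31G(d)//B3LYP-D3(BJ)/def2-SVP in the gas phase. Keep that basis set and the next single point gives a 13.2 kcal/mol barrier above the separated molecules, in electronic energy at B3LYP-D3(BJ)/6-31G(d)//B3LYP-D3(BJ)/def2-SVP in the gas phase. The geometry's own level has a 14.5 kcal/mol barrier above the separated molecules, in electronic energy at B3LYP-D3(BJ)/def2-SVP in the gas phase. Now change the functional, and you read a 14.0 kcal/mol barrier above the separated molecules, in electronic energy at PBE0-D3(BJ)/def2-SVP//B3LYP-D3(BJ)/def2-SVP in the gas phase. The closing single point gives a 17.4 kcal/mol barrier above the separated molecules, in electronic energy at PBE0-D3(BJ)/def2-TZVP//B3LYP-D3(BJ)/def2-SVP in the gas phase.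

What about the two ends of the step? Go through the same levels again. You begin with a reaction energy that comes to -20.8 kcal/mol between the separate, relaxed molecules of the two sides, in electronic energy at B3LYP/6-31G(d)//B3LYP-D3(BJ)/def2-SVP in the gas phase. Second in line stands a reaction energy that comes to -29.9 kcal/mol between the separate, relaxed molecules of the two sides, in electronic energy at B3LYP-D3(BJ)/6-31G(d)//B3LYP-D3(BJ)/def2-SVP in the gas phase. The geometry's own level has a reaction energy that comes to -26.2 kcal/mol between the separate, relaxed molecules of the two sides, in electronic energy at B3LYP-D3(BJ)/def2-SVP in the gas phase. The next entry is a reaction energy that comes to -33.9 kcal/mol between the separate, relaxed molecules of the two sides, in electronic energy at PBE0-D3(BJ)/def2-SVP//B3LYP-D3(BJ)/def2-SVP in the gas phase. The series closes with a reaction energy that comes to -29.7 kcal/mol between the separate, relaxed molecules of the two sides, in electronic energy at PBE0-D3(BJ)/def2-TZVP//B3LYP-D3(BJ)/def2-SVP in the gas phase.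

Back to the barrier, then: what separates each single point from the geometry's own level? In electronic energy in the gas phase, the change from B3LYP-D3(BJ)/def2-SVP to B3LYP/6-31G(d)//B3LYP-D3(BJ)/def2-SVP raises the barrier, counted from the separated molecules, by 8.2 kcal/mol. Stay with the same basis set for the next one: in electronic energy in the gas phase, the change from B3LYP-D3(BJ)/def2-SVP to B3LYP-D3(BJ)/6-31G(d)//B3LYP-D3(BJ)/def2-SVP lowers the barrier, counted from the separated molecules, by 1.3 kcal/mol. What happens with the other functional? In electronic energy in the gas phase, the change from B3LYP-D3(BJ)/def2-SVP to PBE0-D3(BJ)/def2-SVP//B3LYP-D3(BJ)/def2-SVP moves the barrier, counted from the separated molecules, by 0.5 kcal/mol: the two values count as about the same. And the last one? In electronic energy in the gas phase, the change from B3LYP-D3(BJ)/def2-SVP to PBE0-D3(BJ)/def2-TZVP//B3LYP-D3(BJ)/def2-SVP raises the barrier, counted from the separated molecules, by 2.9 kcal/mol.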